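What can be read off the drawing before any number is asked for? The starting molecule `O=[c:5]1[o:3][cH:4][n:9][nH:8]1` is a ring of five atoms. C5 carries a carbonyl oxygen outside the ring and sits between the ring oxygen O3 and the nitrogen N8, which bears a hydrogen. C4 bears a hydrogen and sits between O3 and the second nitrogen, N9, which is in turn joined to N8.

Which bonds must go on each path? On path 1, written `O=[c:5]1[o:3][cH:4][n:9][nH:8]1>>O=[C:5]=[O:3].[N+:9](=[CH-:4])=[NH:8]`, C4-O3 breaks and N8-C5 breaks. That frees carbon dioxide, `O=C=O`, and leaves the three atoms C4, N9 and N8 as an open chain, `[CH-]=[N+]=N`. On path 2, written `O=[c:5]1[o:3][cH:4]n[nH:8]1>>O=[C:5]=[O:3].N1=[CH:4][NH:8]1`, the same two ring bonds break, and in addition N8-C4 forms. The fragment left then is a ring of three atoms, `C1=NN1`.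

What would one say from the structures alone? The forecaster reasoned that path 1 is a plain reverse of a dipolar cycloaddition. It reasoned that the open fragment would spread its charges over three heavy atoms. The ring of the starting molecule was thought to have the connectivity needed for one step. For path 2 the forecaster argued that the closed fragment would be a high-energy isomer of the open one. It reasoned that the fragment would have to bend sharply while carbon dioxide is still leaving, and that the overlap for closing N8 onto C4 should be poor. The forecaster expected that path 1 would have the lower barrier, with a clear margin.

To test this an energy convention has to be fixed: energies are given in electronic energy at ωB97M-V/def2-TZVP//B3LYP-D3(BJ)/def2-SVP in the gas phase, unless something else is named, and a barrier is counted from the minimum at the reactant end of the path. On the order of the two barriers, the blind forecast that path 1 would have the lower barrier holds: the barrier in electronic energy above the minimum at the reactant end of the path at ωB97M-V/def2-TZVP//B3LYP-D3(BJ)/def2-SVP in the gas phase on path 2, 87.5 kcal/mol, is higher than that on path 1, 64.4 kcal/mol. As for the size of the margin, the blind forecast of 20.0 kcal/mol for the gap by which path 1 would lie below the other, both barriers taken in electronic energy above the minimum at the reactant end of the path at ωB97M-V/def2-TZVP//B3LYP-D3(BJ)/def2-SVP in the gas phase, came out 3.1 kcal/mol too small.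

What has to be known next is the verdict of the calculation itself. Of the two routes, path 1 is favoured over path 2, of the paths computed. Stated as a difference, the barrier in electronic energy above the minimum at the reactant end of the path at ωB97M-V/def2-TZVP//B3LYP-D3(BJ)/def2-SVP in the gas phase of path 2 lies 23.1 kcal/mol above that of path 1.

Where do the atoms stand at each saddle point? On path 1 the reacting atoms form a ring of five atoms, and the optimised structure has 1.72 Å for N8-C5 and 2.34 Å for C4-O3 at the transition state of path 1. On path 2 the reacting atoms form a ring of four atoms, and the distances come to 1.70 Å for N8-C4 and 1.56 Å for C4-O3 and 1.44 Å for N8-C5 at the transition state of path 2.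

How far have the bonds changed? That needs a definition: by bond order is meant the Wiberg bond order in the IAO basis, at B3LYP-D3(BJ)/def2-SVP. By that count, on average the two breaking bonds stand at 68% of their change in bond order at the transition state of path 1, and the transition state of path 1 is late. Within that structure, at the transition state of path 1, C4-O3 is further along than N8-C5. Turning to the other route, on average the three forming and breaking bonds stand at 35% of their change in bond order at the transition state of path 2, and the transition state of path 2 is early. There, at the transition state of path 2, N8-C4 is further along than N8-C5.

Do the bonds of one path move more evenly than those of the other? On that question, the synchronicity at the transition state of path 1, 0.78, and that at the transition state of path 2, 0.77, are about the same.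

What do the products say? In the calculation, the reaction energy in electronic energy between the minima at the two ends of the path at ωB97M-V/def2-TZVP//B3LYP-D3(BJ)/def2-SVP in the gas phase on path 1, 42.9 kcal/mol, is lower than that on path 2, 47.8 kcal/mol.

One of the bonds that break on both paths can be set side by side: C4-O3 at the transition state of path 2, 1.56 Å, is shorter than that bond at the transition state of path 1, 2.34 Å. Does the C4-O3 distance at the transition state go along with the barrier here?

In this pair the lower barrier in electronic energy above the minimum at the reactant end of the path at ωB97M-V/def2-TZVP//B3LYP-D3(BJ)/def2-SVP in the gas phase goes with the longer C4-O3 distance at the transition state.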